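How high is the barrier of the step `O=[C:9]=[C:6](Cl)Cl.C1COC(C[C:3]#[CH:5])O1>>O=[C:9]1[C:6](Cl)(Cl)[C:3](CC2OCCO2)=[CH:5]1`, and how far does that number differ from one level of theory to the next?

Two bonds have to form: C6-C3 and C9-C5. Between the atoms of each partner, C6-C9 drops to a single bond and C5-C3 drops to a double bond; neither of these two is lost. C6 is the carbon that bears the two chlorines, and C9 is the ketene carbon that bears the oxygen. C3 is the inner alkyne carbon, with the methylene group that leads to the five-membered ring with its two oxygens, and C5 is the terminal carbon with its hydrogen. That five-membered ring stands as drawn on both sides. In the product, C6 is bonded to C3 and C9 to C5, and C9, C6, C3 and C5 make up a four-membered ring. The step drawn here, read from left to right, is a [2+2] cycloaddition of a ketene with an alkyne to a cyclobutenone.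

The saddle point and the minima on both sides were optimised at B3LYP-D3(BJ)/def2-SVP, and every other level here is a single point on those structures. What does each of these single points do to the barrier? What height does the barrier have at each level? And what reaction energy belongs to each? Here the level is B3LYP-D3(BJ)/def2-SVP in the gas phase, energies are told in electronic energy and a barrier is measured from the separated molecules, save where something else is named.

Begin with the first single point: going from B3LYP-D3(BJ)/def2-SVP to B3LYP-D3(BJ)/def2-TZVP//B3LYP-D3(BJ)/def2-SVP, in electronic energy in the gas phase, raises the barrier, counted from the separated molecules, by 4.0 kcal/mol. Next in line, going from B3LYP-D3(BJ)/def2-SVP to PBE0-D3(BJ)/def2-TZVP//B3LYP-D3(BJ)/def2-SVP, in electronic energy in the gas phase, raises the barrier, counted from the separated molecules, by 1.5 kcal/mol. Turning to the third single point, going from B3LYP-D3(BJ)/def2-SVP to ωB97X-D/def2-SVP//B3LYP-D3(BJ)/def2-SVP, in electronic energy in the gas phase, raises the barrier, counted from the separated molecules, by 4.4 kcal/mol. The fourth completes the set: going from B3LYP-D3(BJ)/def2-SVP to ωB97X-D/def2-TZVP//B3LYP-D3(BJ)/def2-SVP, in electronic energy in the gas phase, raises the barrier, counted from the separated molecules, by 8.1 kcal/mol.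

Then come the heights themselves, in the same order of levels, opening with the geometry's own. With the saddle point and the minima on both sides kept as optimised at B3LYP-D3(BJ)/def2-SVP, the barrier in electronic energy above the separated molecules in the gas phase comes to 3.9 kcal/mol at B3LYP-D3(BJ)/def2-SVP, 7.9 kcal/mol at B3LYP-D3(BJ)/def2-TZVP, 5.4 kcal/mol at PBE0-D3(BJ)/def2-TZVP, 8.3 kcal/mol at ωB97X-D/def2-SVP and 12.0 kcal/mol at ωB97X-D/def2-TZVP.

Now the reaction energies, in that same order. For the closure to the cyclobutenone `O=C1C=C(CC2OCCO2)C1(Cl)Cl`, the calculation yields a reaction energy of -61.3 kcal/mol between the separate, relaxed molecules of the two sides, in electronic energy at B3LYP-D3(BJ)/def2-SVP in the gas phase. The first single point brings a reaction energy of -53.1 kcal/mol between the separate, relaxed molecules of the two sides, in electronic energy at B3LYP-D3(BJ)/def2-TZVP//B3LYP-D3(BJ)/def2-SVP in the gas phase. The second stands at a reaction energy of -62.5 kcal/mol between the separate, relaxed molecules of the two sides, in electronic energy at PBE0-D3(BJ)/def2-TZVP//B3LYP-D3(BJ)/def2-SVP in the gas phase. The third comes out with a reaction energy of -65.6 kcal/mol between the separate, relaxed molecules of the two sides, in electronic energy at ωB97X-D/def2-SVP//B3LYP-D3(BJ)/def2-SVP in the gas phase. The fourth closes the series with a reaction energy of -57.5 kcal/mol between the separate, relaxed molecules of the two sides, in electronic energy at ωB97X-D/def2-TZVP//B3LYP-D3(BJ)/def2-SVP in the gas phase.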